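When a five-membered ring ketone gives off carbon monoxide, how far apart do the barriers stand for the two geometries of the diene it leaves behind? Start with the ring itself, `CC(C)[C:2]1=[CH:6][CH2:1][C:3](=[O:7])[C@H:8]1C`. C3 is the carbonyl carbon, with O7 on it. One neighbour of C3 is C1, a methylene; the other is C8, which carries a methyl group and a hydrogen. C8 is joined to C2, which bears the isopropyl group, and C2 is double-bonded to C6, the carbon that closes the ring through C1. The partner structure, `CC(C)[C:2]1=[CH:6][CH2:1][C:3](=[O:7])[C@@H:8]1C`, differs only in the configuration drawn at C8. The two are mirror images, and either enantiomer can take the path to either geometry of the diene.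

Which bonds have to change? Taking C3 and O7 out of the ring needs two breaks, C1-C3 and C8-C3. What remains is the chain C1, C6, C2, C8: C1-C6 rises to a double bond, C2-C8 rises to a double bond, and C6-C2 drops to a single bond; in the departing carbon monoxide, C3-O7 rises to a triple bond. Both paths make exactly these changes, so the list of bonds cannot tell them apart. What tells them apart is the geometry of the new double bond in the diene: the E-alkene path runs `CC(C)[C:2]1=[CH:6][CH2:1][C:3](=[O:7])[C@@H:8]1C>>CC(C)/[C:2]([CH:6]=[CH2:1])=[CH:8]\C.[C-:3]#[O+:7]`, and the Z-alkene path runs `CC(C)[C:2]1=[CH:6][CH2:1][C:3](=[O:7])[C@H:8]1C>>CC(C)/[C:2]([CH:6]=[CH2:1])=[CH:8]/C.[C-:3]#[O+:7]`.

A sceptic needs three things before any verdict. Do the two breaking bonds go evenly at each saddle point? How high does each barrier stand? And once the heights are in, what can be said about the transition states side by side?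

The word evenly needs a measure. By bond order is meant the Wiberg bond order in the IAO basis, by charge the IAO charge, at B3LYP-D3(BJ)/def2-SVP. On the first question, C1-C3 and C8-C3 are about equally far along at the E-alkene transition state, with a synchronicity of 0.99 at the E-alkene transition state. For the Z-alkene path the measure to hand is a synchronicity of 0.94 at the Z-alkene transition state.

Heights need a stated convention. The level is ωB97M-V/def2-TZVP//B3LYP-D3(BJ)/def2-SVP in the gas phase and the energies are given in electronic energy, unless something else is named; a barrier is counted from the reactant at its lowest located minimum. Do the two barriers differ, and by how much? Going from the E-alkene path to the Z-alkene path raises the barrier in electronic energy above the reactant at its lowest located minimum at ωB97M-V/def2-TZVP//B3LYP-D3(BJ)/def2-SVP in the gas phase by 4.1 kcal/mol, from 56.6 kcal/mol to 60.7 kcal/mol. On these two barriers, the E-alkene path is favoured over the Z-alkene path, of the paths computed.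

A gap alone explains nothing, and the transition states have to be questioned. Where does each stand along its path? The transition state is central in both paths. Do the breaking bonds differ in their mean progress, or do the atoms that lose those bonds differ in charge? The two paths are about the same in the mean share of their change in bond order that the two breaking bonds have made, the charge on C1, the charge on C8 and the charge on C3, all at the transition state.

What about the far end of each reaction? With the diene and carbon monoxide apart, how do the two sides compare? The reaction energy in electronic energy between the separate, relaxed molecules of the two sides at ωB97M-V/def2-TZVP//B3LYP-D3(BJ)/def2-SVP in the gas phase on the E-alkene path, 29.3 kcal/mol, is higher than that on the Z-alkene path, 27.8 kcal/mol. One check remains for the doubter: what does the level used for the geometries give for the same two barriers? The barrier in electronic energy above the reactant at its lowest located minimum at B3LYP-D3(BJ)/def2-SVP in the gas phase on the Z-alkene path, 57.3 kcal/mol, is higher than that on the E-alkene path, 53.7 kcal/mol.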